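The question is how high the barrier of the step below lies, how long its two forming bonds are at the saddle point, and where on the path that saddle point stands. The forecaster could see the structures, the bonds that change, the level and the medium, and it could see no number of the calculation.

The step as drawn is `C/[CH:6]=[C:3](/C)N.[H]/N=[CH:7]/[NH:1]C>>[H]/N=[CH:7]/[CH:6](C)[C:3](C)(N)[NH:1]C`. Partner A is `[H]/N=[CH:7]/[NH:1]C`, which bears N1 and C7, and partner B is `C/[CH:6]=[C:3](/C)N`, which bears C3 and C6. In partner A, N1 carries a methyl group and a hydrogen and is joined by a single bond to C7, and C7 bears a hydrogen and a double bond to a further nitrogen. In partner B, C6 bears a hydrogen and a methyl group and is joined by a double bond to C3, and C3 bears a methyl group and an amino group. Reading across the arrow, C7-C6 forms, N1-C3 forms, N1-C7 breaks and C3-C6 drops to a single bond, while C7 keeps its double bond to the further nitrogen. The reacting atoms N1, C7, C6 and C3 make a ring of four atoms at the transition state.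

The forecaster reasoned that a four-centred arrangement should be thermally unfavourable unless polarity let the two new bonds form very unequally. The forecaster reasoned that C6 should be nucleophilic since the amino group on C3 would push electron density onto it. The forecaster judged that C7 should be electrophilic between its two nitrogens. The forecaster expected C7-C6 to form ahead of N1-C3 and pictured N1 swinging from C7 over to C3. The forecaster argued that the four-membered ring would keep the barrier up even with that help, and it reasoned that the breaking of N1-C7 would be only partly compensated at the saddle point. The forecaster expected C7-C6 to be the shorter of the two forming bonds, with N1-C3 lagging. It pictured one bond advanced, the other partly made and N1-C7 stretched but unbroken, and it concluded that the saddle point would sit centrally between reactant and product.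

The calculation starts from the saddle point itself. The optimised structure has a single imaginary frequency of 347i cm-1, and the path runs in one stage. Within that mode, of the stretching of the three forming and breaking bonds in the imaginary mode, N1-C3 makes up 93%, and of the stretching of the three forming and breaking bonds in the imaginary mode, C7-C6 makes up 6%. Of the stretching of the three forming and breaking bonds in the imaginary mode, N1-C7 makes up 1%.

For the height of the step, energies are given in electronic energy at ωB97M-V/def2-TZVP//B3LYP-D3(BJ)/def2-SVP in the gas phase, unless something else is named, and a barrier is counted from the separated molecules. The orbitals of the two partners come before the climb. The occupied ones stand as the HOMO of partner A at -6.0 eV at B3LYP-D3(BJ)/def2-SVP and the HOMO of partner B at -5.2 eV at B3LYP-D3(BJ)/def2-SVP. Their unoccupied counterparts stand as the LUMO of partner A at 1.1 eV at B3LYP-D3(BJ)/def2-SVP and the LUMO of partner B at 1.2 eV at B3LYP-D3(BJ)/def2-SVP. The gap from the HOMO of partner B to the LUMO of partner A at B3LYP-D3(BJ)/def2-SVP, 6.3 eV, is smaller than the gap from the HOMO of partner A to the LUMO of partner B at B3LYP-D3(BJ)/def2-SVP, 7.2 eV.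

Now the cost of bringing the partners to the saddle point. The 42.9 kcal/mol of electronic energy to distort partner A, the 28.6 kcal/mol of electronic energy to distort partner B and the electronic interaction energy of -24.3 kcal/mol between them add up to the barrier of 47.2 kcal/mol in electronic energy above the separated molecules at B3LYP-D3(BJ)/def2-SVP in the gas phase. The electronic distortion energy of partner A at B3LYP-D3(BJ)/def2-SVP in the gas phase, 42.9 kcal/mol, is larger than that of partner B, 28.6 kcal/mol. For the height itself, the calculation gives a 48.6 kcal/mol barrier in electronic energy above the separated molecules at ωB97M-V/def2-TZVP//B3LYP-D3(BJ)/def2-SVP in the gas phase. The blind forecast of 38.0 kcal/mol for the barrier in electronic energy above the separated molecules at ωB97M-V/def2-TZVP//B3LYP-D3(BJ)/def2-SVP in the gas phase was 10.6 kcal/mol too low.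

The geometry is the next question. Two lengths describe the new carbon-carbon bond: C7-C6 at 1.51 Å at the product end of the path and C7-C6 at 1.66 Å at the transition state. The forecast of 2.05 Å for C7-C6 was 0.39 Å too long. The new nitrogen-carbon bond has N1-C3 at 1.48 Å at the product end of the path and N1-C3 at 1.96 Å at the transition state. The forecast of 2.30 Å for N1-C3 was 0.34 Å too long. The bond that breaks has N1-C7 at 1.37 Å at the reactant end of the path and N1-C7 at 1.52 Å at the transition state. N1-C7 at the transition state, 1.52 Å, is shorter than N1-C3, 1.96 Å.

The electrons come last, and for them charges are IAO charges and bond orders are Wiberg bond orders in the IAO basis, at B3LYP-D3(BJ)/def2-SVP. The computed structure carries a C7-C6 bond order of 0.79 at the transition state, an N1-C3 bond order of 0.43 and an N1-C7 bond order of 0.87. The drawn double bond of partner B carries a C3-C6 bond order of 1.02. Measured against the whole change, C7-C6 stands at 79% of its change in bond order, and N1-C3 stands at 45% of its change in bond order. N1-C7 stands at 28% of its change in bond order. Along the path N1-C3 lags behind C7-C6, and along the path N1-C3 changes before N1-C7. On average the three forming and breaking bonds stand at 51% of their change in bond order at the transition state. The blind forecast that the transition state would be central holds: the saddle point is central.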